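On seeing `CC[N+:2](=[CH2:9])[O-:1].C[CH:7]=[CH2:8]>>CC[N:2]1[CH2:9][C@@H:7](C)[CH2:8][O:1]1`, the forecaster reasoned that the methyl group on C7 would push C9-C7 out at the transition state. It reasoned that O1-C8 should be the shorter of the two forming bonds at that point.

As drawn, from left to right, this step is a 1,3-dipolar cycloaddition of a nitrone to an alkene. Partner A is `[CH2:9]=[N+:2]([O-:1])CC`, which bears O1, N2 and C9, and partner B is `[CH2:8]=[CH:7]C`, which bears C7 and C8.

Read the drawing atom by atom. N2 carries the ethyl group and a formal positive charge, and it is double-bonded to the methylene end C9. O1 is bonded to N2 and bears a formal negative charge. In partner B, C7 carries the methyl group and is double-bonded to the methylene end C8. Two bonds form, C9-C7 and O1-C8, and the atoms O1, N2, C9, C7 and C8 close a ring of five. C9-N2 drops to a single bond, and C7-C8 drops to a single bond. The ethyl group stays on N2, and the methyl group stays on C7, now a ring carbon.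

The forecaster thought that partner A should be a fairly reactive dipole and that partner B should be an electron-neutral alkene. It reasoned that the free-energy barrier should be the electronic barrier plus the entropic cost of bringing two molecules together into one ordered ring. The forecaster judged that a strongly exergonic step with both forming bonds still long should have a central transition state. That would put the saddle point midway between reactants and product.

Now the calculation. The path runs in one stage.

Take the new carbon-carbon bond at the saddle point. The optimised structure has C9-C7 at 2.14 Å at the transition state. The forecast of 2.25 Å for C9-C7 turned out 0.11 Å too long, which counts as a hit.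

Next comes the new bond from oxygen to the methylene end of partner B. The same structure has O1-C8 at 2.14 Å. The forecast of 2.10 Å for O1-C8 turned out 0.04 Å too short, which counts as a hit.

The finished ring gives the yardstick for both distances. At the close of the path it holds C9-C7 at 1.56 Å at the product end of the path and O1-C8 at 1.43 Å.

One definition comes ahead of the next question: by bond order is meant the Wiberg bond order in the IAO basis, by charge the IAO charge, at B3LYP-D3(BJ)/def2-SVP. How far have the bonds come at the saddle point? The two new links show a bond order of 0.41 for C9-C7 at the transition state and a bond order of 0.35 for O1-C8. Among the bonds already present, the same structure shows a bond order of 1.35 for C9-N2, a bond order of 1.52 for C7-C8 and a bond order of 1.22 for N2-O1. C9-C7 has made 42% of its change in bond order, and O1-C8 has made 36% of its change in bond order. On average the two forming bonds stand at 39% of their change in bond order. The blind forecast that the transition state would be central does not hold: the saddle point is early.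

Where does the charge stand? The oxygen end of partner A starts with a charge of -0.50 e on O1 at the reactant end of the path and reaches a charge of -0.44 e on O1 at the transition state. Its carbon end starts with a charge of -0.27 e on C9 at the reactant end of the path and reaches a charge of -0.19 e on C9 at the transition state. Between the two molecules, the saddle point has a net charge of -0.01 e on partner A at the transition state and a net charge of 0.01 e on partner B at the transition state.

Now for the energies. Unless something else is named, an energy here is a free energy (harmonic, 1 M) at ωB97M-V/def2-TZVP on geometries from B3LYP-D3(BJ)/def2-SVP in the gas phase and a barrier is counted from the separated molecules.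

What do the frontier orbitals of the separate molecules look like? Partner A brings the HOMO of partner A at -6.1 eV at B3LYP-D3(BJ)/def2-SVP and the LUMO of partner A at -0.7 eV at B3LYP-D3(BJ)/def2-SVP. Partner B brings the HOMO of partner B at -7.0 eV at B3LYP-D3(BJ)/def2-SVP and the LUMO of partner B at 0.4 eV at B3LYP-D3(BJ)/def2-SVP. The gap from the HOMO of partner B to the LUMO of partner A at B3LYP-D3(BJ)/def2-SVP, 6.3 eV, is smaller than the gap from the HOMO of partner A to the LUMO of partner B at B3LYP-D3(BJ)/def2-SVP, 6.6 eV.

What does the step pay to get the two molecules into position? The electronic distortion energy of partner B at B3LYP-D3(BJ)/def2-SVP in the gas phase, 9.1 kcal/mol, is smaller than that of partner A, 15.0 kcal/mol. Against that cost stands an electronic interaction energy of -14.5 kcal/mol between the two distorted partners at the transition state at B3LYP-D3(BJ)/def2-SVP in the gas phase.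

What does the whole step deliver? The calculation has a reaction energy of -17.9 kcal/mol between the separate, relaxed molecules of the two sides, in free energy (harmonic, 1 M) at ωB97M-V/def2-TZVP//B3LYP-D3(BJ)/def2-SVP in the gas phase.

Then the height of the climb itself. It appears at the start as a barrier that comes to 9.7 kcal/mol above the separated molecules, in electronic energy at B3LYP-D3(BJ)/def2-SVP in the gas phase. The figure for the step as a whole is a barrier that comes to 27.5 kcal/mol above the separated molecules, in free energy (harmonic, 1 M) at ωB97M-V/def2-TZVP//B3LYP-D3(BJ)/def2-SVP in the gas phase. The blind forecast of 29.0 kcal/mol for the barrier in free energy (harmonic, 1 M) above the separated molecules at ωB97M-V/def2-TZVP//B3LYP-D3(BJ)/def2-SVP in the gas phase turned out 1.5 kcal/mol too high, which counts as a hit.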